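`COC(=O)C[C@@:5]12C[C@H](C)[C@@H:2]([N:8]=[N:7]1)[N:9]=[N:4]2`

C5 is a quaternary bridgehead carbon: it carries a methylene group bearing the methyl ester group, a ring methylene, and the two nitrogens N4 and N7. C2, the other bridgehead, carries one hydrogen, the nitrogens N8 and N9, and a ring carbon that bears a methyl group. Three bridges therefore join C5 and C2: the pair N7 and N8, the pair N4 and N9, and the two-carbon bridge. Each nitrogen pair is drawn with a double bond. The ester group stands one carbon away from C5, and the methyl group stands on the carbon next to C2.

The step as drawn is `COC(=O)C[C@@:5]12C[C@H](C)[C@@H:2]([N:8]=[N:7]1)[N:9]=[N:4]2>>COC(=O)C[C:5]1=[N:7][N:8]=[CH:2][C@@H](C)C1.[N:9]#[N:4]`. As drawn, from left to right, this step is a retro-Diels-Alder loss of dinitrogen from the bridged adduct of an azine and an alkene or allene.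

Two bonds break, C5-N4 and N9-C2, and the pair N4 and N9 leaves as dinitrogen, `N#N`. In the remaining ring, `COC(=O)C[C:5]1=[N:7][N:8]=[CH:2][C@@H](C)C1`, C5-N7 rises to a double bond, C2-N8 rises to a double bond, and N8-N7 drops to a single bond. The ester side chain stays on C5.

How high is the barrier of this step? How far does that figure move as one kind of energy replaces another? And what does the whole step amount to in energy?

In what follows, energies are given in electronic energy at ωB97M-V/def2-TZVP//B3LYP-D3(BJ)/def2-SVP in the gas phase and a barrier is counted from the reactant at its lowest located minimum, unless something else is named. Every barrier below belongs to one and the same saddle point, and each is a correct statement about it once its kind of energy is named.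

For the bare electronic energy, the calculation finds a barrier of 12.9 kcal/mol in electronic energy above the reactant at its lowest located minimum at ωB97M-V/def2-TZVP//B3LYP-D3(BJ)/def2-SVP in the gas phase. With zero-point energy, the step has a barrier of 11.0 kcal/mol in electronic energy with zero-point energy above the reactant at its lowest located minimum at ωB97M-V/def2-TZVP//B3LYP-D3(BJ)/def2-SVP in the gas phase. The barrier, counted from the reactant at its lowest located minimum, falls by 1.9 kcal/mol when electronic energy with zero-point energy takes the place of electronic energy at B3LYP-D3(BJ)/def2-SVP in the gas phase.

Enthalpy is the next kind of energy. Here the computed step has a barrier of 11.3 kcal/mol in enthalpy above the reactant at its lowest located minimum at ωB97M-V/def2-TZVP//B3LYP-D3(BJ)/def2-SVP in the gas phase. The barrier, counted from the reactant at its lowest located minimum, falls by 1.6 kcal/mol when enthalpy takes the place of electronic energy at B3LYP-D3(BJ)/def2-SVP in the gas phase.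

Free energy comes next, beginning with the harmonic treatment. The step shows a barrier of 10.6 kcal/mol in free energy (harmonic, 1 atm) above the reactant at its lowest located minimum at ωB97M-V/def2-TZVP//B3LYP-D3(BJ)/def2-SVP in the gas phase. The barrier, counted from the reactant at its lowest located minimum, falls by 2.3 kcal/mol when free energy (harmonic, 1 atm) takes the place of electronic energy at B3LYP-D3(BJ)/def2-SVP in the gas phase.

The treatment of the low modes is the next change. With the low modes after Grimme, the step shows a barrier of 10.7 kcal/mol in free energy (low modes after Grimme, 1 atm) above the reactant at its lowest located minimum at ωB97M-V/def2-TZVP//B3LYP-D3(BJ)/def2-SVP in the gas phase. The barrier, counted from the reactant at its lowest located minimum, falls by 2.2 kcal/mol when free energy (low modes after Grimme, 1 atm) takes the place of electronic energy at B3LYP-D3(BJ)/def2-SVP in the gas phase.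

The standard state of a free energy for dissolved species is the reference concentration at which every species is taken to be present. On that footing, the harmonic treatment gives a barrier of 10.6 kcal/mol in free energy (harmonic, 1 M) above the reactant at its lowest located minimum at ωB97M-V/def2-TZVP//B3LYP-D3(BJ)/def2-SVP in the gas phase. The treatment of the low modes gives a barrier of 10.7 kcal/mol in free energy (low modes after Grimme, 1 M) above the reactant at its lowest located minimum at ωB97M-V/def2-TZVP//B3LYP-D3(BJ)/def2-SVP in the gas phase.

The step ends with a -38.1 kcal/mol reaction energy in electronic energy between the minima at the two ends of the path at ωB97M-V/def2-TZVP//B3LYP-D3(BJ)/def2-SVP in the gas phase. The geometry level gives a -35.0 kcal/mol reaction energy in electronic energy between the minima at the two ends of the path at B3LYP-D3(BJ)/def2-SVP in the gas phase.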